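Read the reactant `C=[C:5]([C:1](C)=O)[C:2](C)(C)[OH:9]` as drawn. C5 is the inner carbon of a terminal alkene and carries two groups. One is an acetyl group, attached through the carbonyl carbon C1. The other is the carbon C2, which bears two methyl groups and the hydroxyl oxygen O9. The products are `C=[C:5]=[C:2](C)C` and `C[C:1](=O)[OH:9]`. To get from one drawing to the other, C1-O9 forms, C1-C5 breaks and C2-O9 breaks, while C2-C5 rises to a double bond and gives the allene. The hydrogen on O9 is on O9 in both drawings. The four reacting atoms C1, C5, C2 and O9 make a ring of four atoms at the transition state.

What would one expect from the structures alone? The forecaster reasoned that a four-membered transition state has poor orbital overlap and that the allene is a costly product, so it expected a high barrier. It thought that C2 could carry positive charge and that C1 would accept the oxygen lone pair readily, which should take something off that barrier. The forecaster argued that a vinyl carbon is a poor leaving group, so it expected C1-O9 to be further along at the saddle point than C1-C5. It pictured C1-O9 as partly made there, and it pictured C1-C5 as stretched beyond a normal single bond.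

The energies are electronic energies at B3LYP-D3/TZVP in the gas phase, each side as the set optimised it, each molecule on its own: the energies and the saddle point come from the RGD1 data set, which assigned the saddle point to this reaction with a trained classifier and reports no path followed from it at a DFT level. Ours are the bond orders (Wiberg, IAO basis) and the IAO charges, at B3LYP-D3(BJ)/def2-SVP on the set's geometries.

The optimised saddle point has lengths of 1.59 Å for C1-O9 and 1.68 Å for C1-C5 and 2.22 Å for C2-O9 at the transition state. For the new bond to oxygen: the forecast of 1.75 Å for C1-O9 is 0.16 Å longer than the calculated value. The forecast of 1.80 Å for C1-C5 is 0.12 Å longer than the calculated value and counts as a hit.

How far has each bond come? In shares of bond order, C2-O9 stands at 82% of its change in bond order, and C1-O9 stands at 63% of its change in bond order. The third bond of the set is the one to the acetyl group: C1-C5 stands at 30% of its change in bond order. Comparing the two bonds at C1, the forecast that C1-O9 would be further along than C1-C5 at the transition state holds: at the transition state, C1-C5 is less advanced than C1-O9; by the shares of their change, 63% for C1-O9 and 30% for C1-C5. The two breaking bonds differ as well, because the bond order of C1-C5 at the transition state, 0.68, is larger than that of C2-O9, 0.17. The bond that becomes part of the allene shows a C2-C5 bond order of 1.20 at the transition state. As for where the saddle point sits between the two sides, on average the three forming and breaking bonds stand at 58% of their change in bond order, and the saddle point is central.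

Now the energies. The calculation gives a barrier of 61.9 kcal/mol above the reactant. On that height, the blind forecast of 75.0 kcal/mol for the barrier lies 13.1 kcal/mol over the calculated value. Setting allene and acid against the reactant yields a 19.5 kcal/mol reaction energy. The way back from the two products has a 42.4 kcal/mol reverse barrier above the separate products.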